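`C[S@:6]([CH2:2][C:3](c1cccnc1)=[CH2:7])=[O:1]>>C[S:6][O:1][CH2:7][C:3](c1cccnc1)=[CH2:2]`

`COC(=O)C[C:3](=[CH2:7])[CH2:2][S@@:6](C)=[O:1]>>COC(=O)C[C:3]([CH2:7][O:1][S:6]C)=[CH2:2]`

The two reactions drawn here belong to one class: read from left to right, each is a [2,3]-sigmatropic rearrangement of an allylic sulfoxide or selenoxide (the Mislow-Evans type).

Same in both: sulfur S6 carries a methyl group and O1, S6 is bonded to the allyl carbon C2, C2 is bonded to C3, and C3 is double-bonded to the terminal methylene carbon C7. Each reactant is an allyl methyl sulfoxide with one group on the central allyl carbon. The drawn changes are shared by the 3-pyridyl member and the (methoxycarbonyl)methyl member: C7-O1 forms and C2-S6 breaks. Also as drawn, C3-C2 rises to a double bond, C7-C3 drops to a single bond and S6-O1 drops to a single bond. At the transition state, the reacting atoms O1, S6, C2, C3 and C7 form a ring of five atoms.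

The one change is the group on C3. In the 3-pyridyl member it is a pyridine ring, joined to C3 directly through a ring carbon. In the (methoxycarbonyl)methyl member it is a methylene carbon bearing a methyl ester group. C3 neither gains nor loses a neighbour; it stands next to C2, which loses S6, and next to C7, which gains O1.

Each product is a sulfenate ester: C7 carries O1, O1 carries S6, and S6 keeps its methyl group. C2 is now the terminal methylene carbon of the alkene, and the varied group remains on C3.

Either member's barrier starts from the reactant at its lowest located minimum; gaps of 1.0 kcal/mol or less are left uncalled; the numbers compared are electronic energies at B3LYP-D3(BJ)/def2-SVP; no structure is optimised anew in the solvent model: the geometries are the gas-phase ones.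

The barriers in the gas phase are 14.3 kcal/mol for the 3-pyridyl member and 15.8 kcal/mol for the (methoxycarbonyl)methyl member; the gap is 1.5 kcal/mol, and the lower barrier is the 3-pyridyl member's.

The 3-pyridyl member's barrier stands at 16.6 kcal/mol and the (methoxycarbonyl)methyl member's at 18.7 kcal/mol in a conductor-like polarizable continuum model of acetonitrile; the gap is 2.1 kcal/mol, and the lower barrier is the 3-pyridyl member's.

Set against the gas phase, the conductor-like model of acetonitrile moves the 3-pyridyl member's barrier by +2.3 kcal/mol and the (methoxycarbonyl)methyl member's by +2.9 kcal/mol; taken as the (methoxycarbonyl)methyl member's barrier less the 3-pyridyl member's, the gap is +1.5 kcal/mol in the gas phase and +2.1 kcal/mol in the conductor-like model of acetonitrile, a move of 0.6 kcal/mol.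

Taking the counted pairs of the class together, 156 pairs of 125 reactions, barriers move by 2.8 kcal/mol in the median, gaps by 0.5 kcal/mol, each taken without its sign; in eight of ten pairs the gap moves by 1.2 kcal/mol at most; where the gap is called in the gas phase, in 86 pairs, the order holds in the conductor-like model of acetonitrile in 73, turns in none and is too close to call in 13; the count takes in this pair too.

Should a further pair of this class come up, the gap in the conductor-like model of acetonitrile is estimated as the gap in the gas phase, plus or minus 1.2 kcal/mol in eight cases of ten; a single barrier is another matter: its median move, 2.8 kcal/mol, is at least twice the gap's, 0.5 kcal/mol; none of these numbers says how accurate the continuum model is.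

For this pair the gap's move is 0.6 kcal/mol: within the 1.2 kcal/mol that covers eight cases of ten; and the order stands: the lower barrier is the 3-pyridyl member's in the gas phase and in the conductor-like model of acetonitrile.

How often such an estimate holds was counted on some computed cases of the class; for further cases it may hold less often.

With the geometries unchanged, a better level, ωB97M-V/def2-TZVP, gives gas-phase barriers of 26.4 kcal/mol for the 3-pyridyl member and 29.9 kcal/mol for the (methoxycarbonyl)methyl member.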